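Start with the drawing of the acetyl member, `CC(=O)[C:3]1=[C:9](C(F)(F)F)[N:7](C)[C:8](=[O:6])[C:5]1=O`. The ring has five atoms. C3 carries the acetyl group, C9 the trifluoromethyl group, N7 a methyl group, and C8 and C5 each a carbonyl oxygen. C3 and C9 share the ring double bond.

The step as drawn is `CC(=O)[C:3]1=[C:9](C(F)(F)F)[N:7](C)[C:8](=[O:6])[C:5]1=O>>CC(=O)[C:3](/[C:9](C(F)(F)F)=[N:7]/C)=[C:5]=O.[C-:8]#[O+:6]`. N7-C8 breaks and C8-C5 breaks, and C8 leaves with O6 as carbon monoxide. The ring is now an open chain. N7-C9 rises to a double bond, C5-C3 rises to a double bond, C8-O6 rises to a triple bond, and C3-C9 drops to a single bond. C5 ends as the carbonyl carbon of a ketene, with C3 as its substituted end.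

The other member is `CC(=O)N(C)[C:3]1=[C:9](C(F)(F)F)[N:7](C)[C:8](=[O:6])[C:5]1=O`: the same ring, with the acetyl(methyl)amino group on C3 in place of the acetyl group. The one change stands on an atom that keeps all its neighbours, directly next to C5, which loses C8-C5.

What can be said about the barrier from the drawings alone? The forecaster expected negative charge to build on C3, C5 and the oxygen on C5 during the loss of carbon monoxide. It reasoned that the acetyl group would conjugate with this stretch and spread the charge. It argued that the amide nitrogen would push density into that same end and would raise both the ketene and the transition state leading to it. The forecaster expected the acetyl member to have the lower barrier and guessed a size for the gap.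

What follows is electronic energy at ωB97M-V/def2-TZVP on geometries from B3LYP-D3(BJ)/def2-SVP in the gas phase, with each barrier counted from the minimum at the reactant end of the path, wherever nothing else is named. The blind forecast that the acetyl member would have the lower barrier holds: the barrier in electronic energy above the minimum at the reactant end of the path at ωB97M-V/def2-TZVP//B3LYP-D3(BJ)/def2-SVP in the gas phase for the acetyl(methyl)amino member, 46.9 kcal/mol, is higher than that for the acetyl member, 40.9 kcal/mol. For the size of the gap, the blind forecast of 3.0 kcal/mol for the gap by which the acetyl member would lie below the other, both barriers taken in electronic energy above the minimum at the reactant end of the path at ωB97M-V/def2-TZVP//B3LYP-D3(BJ)/def2-SVP in the gas phase, came out 3.0 kcal/mol too small. Read as a change of the group on C3, the barrier in electronic energy above the minimum at the reactant end of the path at ωB97M-V/def2-TZVP//B3LYP-D3(BJ)/def2-SVP in the gas phase of the acetyl member lies 6.0 kcal/mol below that of the acetyl(methyl)amino member.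

Now the two transition states. By bond order is meant the Wiberg bond order in the IAO basis, at B3LYP-D3(BJ)/def2-SVP. C5 is bonded directly to C3. The next bond to ask about is C8-C5. The share of its change in bond order that C8-C5 has made at the transition state of the acetyl(methyl)amino member, 72%, is larger than that at the transition state of the acetyl member, 64%.

For the other breaking bond, N7-C8, and for how evenly the pair moves, the two members are about the same in the share of its change in bond order that N7-C8 has made and the synchronicity, all at the transition state. Both breaking bonds in one number: the mean share of their change in bond order that the two breaking bonds have made at the transition state of the acetyl(methyl)amino member, 76%, is larger than that at the transition state of the acetyl member, 69%. The transition state is late in both members.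

For where the step ends, with the chain open and carbon monoxide gone, the reaction energy in electronic energy between the minima at the two ends of the path at ωB97M-V/def2-TZVP//B3LYP-D3(BJ)/def2-SVP in the gas phase for the acetyl(methyl)amino member, 32.4 kcal/mol, is higher than that for the acetyl member, 23.2 kcal/mol.

One more pair of numbers to keep for later. The geometry method on its own gives a 43.7 kcal/mol barrier in electronic energy above the minimum at the reactant end of the path at B3LYP-D3(BJ)/def2-SVP in the gas phase for the acetyl member. Its counterpart for the other group on C3 is a 49.6 kcal/mol barrier in electronic energy above the minimum at the reactant end of the path at B3LYP-D3(BJ)/def2-SVP in the gas phase for the acetyl(methyl)amino member.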